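Two bonds carry this case, and the reaction as drawn names them: `COC[C:3](=O)[O:2]/[CH:9]=[CH:7]\[CH:8]=[N:5]\C>>COC[C:3](=O)[N:5](C)/[CH:8]=[CH:7]\[CH:9]=[O:2]`. N5-C3 forms and O2-C3 breaks. As drawn, from left to right, this step is a 1,5-shift of an acyl group from oxygen to nitrogen.

The carbonyl carbon C3 bears a methoxymethyl group and starts out on O2. O2 stands at C9, one end of the three-carbon chain C9, C7, C8. N5, which carries a methyl group, stands at the other end, on C8. The acyl group therefore passes from one end of this chain to the other. In the same step the drawn bonds of the chain change: C8-C7 rises to a double bond and C9-O2 rises to a double bond, while N5-C8 drops to a single bond and C7-C9 drops to a single bond.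

How high is the saddle point between these two structures? From which minimum is that height to be counted? How far does the number move when the method changes over fixed geometries, and what does a continuum medium do to it? And where does the step end?

To fix terms, the level is ωB97M-V/def2-TZVP//B3LYP-D3(BJ)/def2-SVP in the gas phase and the energies are given in electronic energy, unless something else is named; a barrier is counted from the reactant at its lowest located minimum. For the passage of C3 from O2 to N5, the calculation finds a 12.3 kcal/mol barrier in electronic energy above the reactant at its lowest located minimum at ωB97M-V/def2-TZVP//B3LYP-D3(BJ)/def2-SVP in the gas phase.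

The path offers a second zero. The minimum reached by following the path from the saddle point toward the reactant is a starting point of its own. The same saddle point then carries an 8.0 kcal/mol barrier in electronic energy above the minimum at the reactant end of the path at ωB97M-V/def2-TZVP//B3LYP-D3(BJ)/def2-SVP in the gas phase.

The next question is the level of theory, with the geometries left untouched. With the saddle point and the minima on both sides kept as optimised at B3LYP-D3(BJ)/def2-SVP, the barrier in electronic energy above the reactant at its lowest located minimum in the gas phase comes to 8.6 kcal/mol at B3LYP-D3(BJ)/def2-SVP, 11.8 kcal/mol at M06-2X/6-311+G(d,p), 7.9 kcal/mol at PBE0-D3(BJ)/def2-SVP, 13.2 kcal/mol at ωB97X-D/def2-TZVP and 12.3 kcal/mol at ωB97M-V/def2-TZVP.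

Each of these can be set against the level that produced the geometries. For the first comparison, in electronic energy in the gas phase, the change from B3LYP-D3(BJ)/def2-SVP to M06-2X/6-311+G(d,p)//B3LYP-D3(BJ)/def2-SVP raises the barrier, counted from the reactant at its lowest located minimum, by 3.2 kcal/mol. For the second, in electronic energy in the gas phase, the change from B3LYP-D3(BJ)/def2-SVP to PBE0-D3(BJ)/def2-SVP//B3LYP-D3(BJ)/def2-SVP moves the barrier, counted from the reactant at its lowest located minimum, by 0.7 kcal/mol, which counts as about the same. For the third, in electronic energy in the gas phase, the change from B3LYP-D3(BJ)/def2-SVP to ωB97X-D/def2-TZVP//B3LYP-D3(BJ)/def2-SVP raises the barrier, counted from the reactant at its lowest located minimum, by 4.6 kcal/mol.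

Continuum media come last, with two models for each of two solvents. For the first solvent, going from the gas phase to a conductor-like polarizable continuum model of acetonitrile at B3LYP-D3(BJ)/def2-SVP, in electronic energy, moves the barrier, counted from the reactant at its lowest located minimum, by 0.3 kcal/mol, which counts as about the same; likewise, going from the gas phase to the SMD (solvation model based on density) continuum model of acetonitrile at B3LYP-D3(BJ)/def2-SVP, in electronic energy, moves the barrier, counted from the reactant at its lowest located minimum, by 0.6 kcal/mol, which counts as about the same. For the second solvent, going from the gas phase to a conductor-like polarizable continuum model of toluene at B3LYP-D3(BJ)/def2-SVP, in electronic energy, moves the barrier, counted from the reactant at its lowest located minimum, by 0.1 kcal/mol, which counts as about the same; likewise, going from the gas phase to the SMD (solvation model based on density) continuum model of toluene at B3LYP-D3(BJ)/def2-SVP, in electronic energy, moves the barrier, counted from the reactant at its lowest located minimum, by 0.9 kcal/mol, which counts as about the same.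

Where does the step lead, once the acyl group stands on N5? The path shows a -6.7 kcal/mol reaction energy in electronic energy between the minima at the two ends of the path at B3LYP-D3(BJ)/def2-SVP in the gas phase. The step has a -4.9 kcal/mol reaction energy in electronic energy between the minima at the two ends of the path at ωB97M-V/def2-TZVP//B3LYP-D3(BJ)/def2-SVP in the gas phase.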